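What could the forecaster see? It saw the structures, the two bonds that change, the level and the medium. It saw no number of the calculation. I take the reaction as drawn: `c1(c[c:1]([Cl:7])ncc1)C(c1cn(c2c1cc(cc2)Cl)Cc1ccc(cc1)F)=O.C[S-:8]>>[S:8]([c:1]1cc(C(c2cn(Cc3ccc(F)cc3)c3c2cc(Cl)cc3)=O)ccn1)C.[Cl-:7]`.

In the substrate, C1 bears Cl7 and is bonded to the ring nitrogen. One ring carbon lies between C1 and the carbon that bears the carbonyl group. The methanethiolate has its negative charge on S8. Two bonds change. C1-S8 forms. C1-Cl7 breaks. In kind, the step is an attack by an anion at an aromatic carbon that bears a halogen.

Now the forecaster's reasoning. The forecaster reasoned that the ring nitrogen beside C1 could take up negative charge as the sulfur adds. It judged that the aroyl group could help only by its inductive pull. It expected chloride to be a good leaving group. The forecaster thought the methanethiolate would be a soft and fairly stabilised anion. It assumed the anion would be bound against the ring. Disturbing the ring should cost energy, and that cost should give the barrier.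

For the two bonds, the forecaster expected the step to release energy. It reasoned that the transition state should be slightly early and roughly central. That picture should have S8 bound to C1 and C1-Cl7 stretched beyond its normal length. I keep those guesses in mind and go on.

Now I turn to the calculation. The neural network potential OrbMol v2 supplied both geometries and energies. Numbers mean gas-phase electronic energy, counted from the partners' complex.

The height comes next. The step shows a 21.2 kcal/mol barrier. The blind forecast of 14.0 kcal/mol for the barrier was 7.2 kcal/mol too low. The barrier counts from one arrangement and conformer of the partners, and a lower one may exist.

I look at the two bonds one at a time. The charges and the Wiberg bond orders are from GFN2-xTB. I take C1-S8, the bond that forms. The saddle point has a bond order of 0.55 for C1-S8 in the transition state. In the calculation this bond shows C1-S8 at 1.76 Å at the product end of the path and a C1-S8 distance of 2.13 Å in the transition structure. The forecast of 2.15 Å for C1-S8 came out 0.02 Å too long.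

Now C1-Cl7, the bond that breaks. The computed structure has a bond order of 0.84 for C1-Cl7. Beside it I set a C1-Cl7 distance of 1.74 Å at the path's reactant end and a C1-Cl7 distance of 1.85 Å in the transition state. The guess of 2.05 Å for C1-Cl7 was 0.20 Å too long. The potential mimics ωB97M-V with def2-TZVPD. The energy of the saddle point was lowered by three tenths of a kcal/mol, a shift fitted to DFT on related steps.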